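`c1ccc([C:8]#[N+:6][N-:7][C:9](C2CCC2)=[CH2:2])cc1>>c1ccc([C:8]2=[N:6][N:7]=[C:9](C3CCC3)[CH2:2]2)cc1`

`FC(F)[C:9](=[CH2:2])[N-:7][N+:6]#[C:8]c1ccccc1>>FC(F)[C:9]1=[N:7][N:6]=[C:8](c2ccccc2)[CH2:2]1`

As drawn, from left to right, either reaction is a 1,5-electrocyclisation of an N-vinyl nitrile imine.

What stays the same in both: a phenyl ring on C8, then the open chain C8, N6, N7, C9, C2. C8-N6 is drawn as a triple bond, N6 carries the formal plus charge and N7 the formal minus charge. N7 is bonded to C9, and C9 has a double bond to the methylene end, C2. One new bond is needed: C8-C2 forms and joins the two ends of the chain. No bond breaks as drawn. The other changes are in bond order: C9-C2 drops to a single bond, N7-C9 rises to a double bond, and C8-N6 is drawn double in the product. Each product is a neutral five-membered ring made of C8, N6, N7, C9 and C2, with the two nitrogens side by side, C2 as the ring methylene and the phenyl ring on C8.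

The one thing changed is the group on C9. In the cyclobutyl member, C9 carries a four-membered carbon ring, attached through one ring carbon. In the difluoromethyl member, C9 carries a single carbon bearing two fluorines and one hydrogen. C9 is on neither end of the forming bond: it sits next to C2, which is one end, and it belongs to both N7-C9 and C9-C2. Each group stays on C9 in the product, drawn unchanged.

The two barriers have the same kind of zero: the reactant at its lowest located minimum; which barrier is the lower is said only for gaps over 1.0 kcal/mol; one set of geometries, from B3LYP-D3(BJ)/def2-SVP, serves both kinds of energy, and the harmonic frequencies come from there too; the numbers compared are barriers at B3LYP-D3(BJ)/def2-SVP in the gas phase; a free energy here means 298.15 K and an ideal gas at 1 atm for every molecule.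

In electronic energy one finds a barrier of 17.1 kcal/mol for the cyclobutyl member and of 18.2 kcal/mol for the difluoromethyl member: the two lie 1.1 kcal/mol apart, and the cyclobutyl member has the lower barrier.

The cyclobutyl member's barrier stands at 17.8 kcal/mol and the difluoromethyl member's at 18.8 kcal/mol in free energy: the two lie 1.0 kcal/mol apart, too close to call.

Between electronic energy and free energy the two barriers move by +0.7 kcal/mol (the cyclobutyl member) and +0.6 kcal/mol (the difluoromethyl member); the difluoromethyl member's barrier less the cyclobutyl member's makes a gap of +1.1 kcal/mol before the change and of +1.0 kcal/mol after, a move of 0.1 kcal/mol.

Taking the counted pairs of the class together, 86 pairs of 59 reactions, the same change of the kind of energy moves a barrier by 0.7 kcal/mol in the median and a pair's gap by 0.4 kcal/mol, sizes without sign; eight of ten gaps move by 0.6 kcal/mol or less; among the 41 pairs with a called gap in electronic energy the order is the same in free energy for 30, the other way round for none and too close to call for 11; the count takes in this pair too.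

For a further pair of this class, the estimate of the gap in free energy is the gap in electronic energy, to within 0.6 kcal/mol in eight cases of ten; a barrier by itself moves by 0.7 kcal/mol in the median, more than a gap (0.4 kcal/mol) but less than twice as far; these numbers leave aside how near the harmonic treatment comes to the truth.

The gap of this pair moves by 0.1 kcal/mol, which lies within the 0.6 kcal/mol that covers eight cases of ten; the order of the two is called in electronic energy and too close to call in free energy.

How often such an estimate holds was counted on some computed cases of the class; for further cases it may hold less often.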